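The bonds to be made and broken carry their atom labels in `C/[N+:4]([CH2-:9])=[CH:7]/[C:3](C)=O.CO[CH:6]=[CH2:1]>>CO[C@H:6]1[CH2:9][N:4](C)[C@H:7]([C:3](C)=O)[CH2:1]1`. As drawn, from left to right, this step is a 1,3-dipolar cycloaddition of an azomethine ylide to an alkene. Two bonds form, C7-C1 and C9-C6, and no bond is lost outright. The azomethine ylide is a chain of three atoms, C9, N4 and C7. N4 carries a methyl group and the formal positive charge, C9 is a methylene end with the formal negative charge, and a double bond joins N4 to C7. C7 bears one hydrogen and an acetyl group, attached through its carbonyl carbon C3. The alkene is methyl vinyl ether: C6 bears the methoxy group and one hydrogen, and C1 is a methylene end. C1-C6 and N4-C7 each drop to a single bond. The product is a five-membered ring of C6, C9, N4, C7 and C1, in which N4 is neutral and keeps its methyl group. C6 and C7 each carry four different groups in the product and are stereocentres as drawn. All barriers rest on electronic energies from B3LYP-D3(BJ)/def2-SVP; as its zero a barrier has the separated molecules; no structure was relaxed in a solvent model: each such model acts on the gas-phase geometries as they are. The barrier of this step is 6.1 kcal/mol in the gas phase, 9.1 kcal/mol in a conductor-like polarizable continuum model of acetonitrile: the change of medium shifts the barrier by +3.0 kcal/mol. With 112 steps of this class counted, the barrier shifts by a median of +2.4 kcal/mol, in eight of ten steps by +1.7 kcal/mol to +3.5 kcal/mol; this step belongs to those counted and lies within that span. As for a further step of this class, the estimate of the barrier in the conductor-like model of acetonitrile is the value in the gas phase plus 2.4 kcal/mol; the margin on that is 1.1 kcal/mol, the farthest that the span runs from its median; the margin tells how well the one medium's barrier can stand in for the other's, nothing on the continuum model's accuracy. With this step's own numbers the rule reads 6.1 kcal/mol plus 2.4 kcal/mol, or 8.5 kcal/mol; computed in the conductor-like model of acetonitrile, the barrier is 9.1 kcal/mol; the two lie 0.6 kcal/mol apart, inside the margin; the barrier in the gas phase, left as it is, lies 3.0 kcal/mol from the value computed in the conductor-like model of acetonitrile.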